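The one bond that has to be made in `C/[C:2](=[N:3]\C1CC1)[N-:5][N+:8]#[C:1]c1ccc(C#N)cc1>>C[c:2]1[n:3](C2CC2)[c:1](-c2ccc(C#N)cc2)[n:8][n:5]1` is C1-N3, and no bond is drawn as breaking. As drawn, from left to right, this step is a ring closure of an N-imidoyl nitrile imine to a 4H-1,2,4-triazole. The open chain runs from C1 through N8, N5 and C2 to N3, with a formal positive charge on N8 and a formal negative charge on N5. C1 bears the para-cyanophenyl group, C2 bears the methyl group and N3 bears the cyclopropyl group. The cyano group on the benzene ring stays untouched in the drawing. Joining the two ends of the chain gives a five-membered ring that carries no formal charges. With localised bonds written into that ring, N5-C2 rises to a double bond, C2-N3 drops to a single bond and C1-N8 drops to a double bond. How far has C1-N3 come at the transition state, and where do the bonds along the chain stand at that point? What happens to the charges on the two atoms that meet? How high is the barrier, and where does the step end?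

The optimised transition state has C1-N3 at 2.44 Å at the transition state, and the product has C1-N3 at 1.39 Å at the product end of the path. For the question of progress, by bond order is meant the Wiberg bond order in the IAO basis, by charge the IAO charge, at B3LYP-D3(BJ)/def2-SVP. C1-N3 has made 14% of its change in bond order at the transition state, with a C1-N3 bond order of 0.20. Along the chain, the transition state shows an N5-C2 bond order of 1.13, a C1-N8 bond order of 2.15 and a C2-N3 bond order of 1.70. The transition state is early. As for the two atoms that meet, the reactant has a charge of 0.08 e on C1 at the reactant end of the path and a charge of -0.35 e on N3. At the transition state, these two atoms carry a charge of 0.13 e on C1 at the transition state and a charge of -0.32 e on N3.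

Now the height of the climb. Energies are given in electronic energy at ωB97M-V/def2-TZVP//B3LYP-D3(BJ)/def2-SVP in the gas phase and a barrier is counted from the reactant at its lowest located minimum, unless something else is named. How much does the height depend on the functional and basis set? In the calculation, one set of structures, the saddle point and the minima on both sides as optimised at B3LYP-D3(BJ)/def2-SVP, gives a barrier in electronic energy above the reactant at its lowest located minimum in the gas phase of 4.9 kcal/mol at B3LYP-D3(BJ)/def2-SVP, 4.9 kcal/mol at B3LYP-D3(BJ)/def2-TZVP, 6.3 kcal/mol at M06-2X/6-311+G(d,p), 5.0 kcal/mol at ωB97X-D/def2-TZVP and 4.2 kcal/mol at ωB97M-V/def2-TZVP. Does a continuum medium change the picture? For the polar medium, the barrier, counted from the reactant at its lowest located minimum, moves by 0.5 kcal/mol on the way from the gas phase into the SMD (solvation model based on density) continuum model of acetonitrile, at B3LYP-D3(BJ)/def2-SVP, in electronic energy: the two values count as about the same. For the other medium, the barrier, counted from the reactant at its lowest located minimum, moves by 0.7 kcal/mol on the way from the gas phase into the SMD (solvation model based on density) continuum model of toluene, at B3LYP-D3(BJ)/def2-SVP, in electronic energy: the two values count as about the same. The step closes with a reaction energy of -63.3 kcal/mol at ωB97M-V/def2-TZVP//B3LYP-D3(BJ)/def2-SVP in the gas phase, in electronic energy, between the reactant and the product, each at its lowest located minimum.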